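You have the step in front of you, and the groups at its reacting atoms can be read straight off the drawing: `CC(=O)/[CH:4]=[N+:8](/C)[O-:3].CC(=O)[C:2]#[CH:1]>>CC(=O)[C@H:4]1[N:8](C)[O:3][C:2](C(C)=O)=[CH:1]1`. As drawn, from left to right, this step is a 1,3-dipolar cycloaddition of a nitrone to an alkyne. What sits at the reacting atoms of the nitrone? C4 carries one hydrogen and an acetyl group, N8 carries a methyl group and the formal positive charge, and O3 carries the formal negative charge. And on the alkyne? C2 bears the second acetyl group, and C1 bears one hydrogen. Now look at the product side, where a single molecule stands: a five-membered ring built from C4, N8, O3, C2 and C1, with the nitrogen and the oxygen as neighbours. Which bonds are new? Two bonds form, C4-C1 and O3-C2. And what is gone from the drawing? The double bond C4-N8 drops to a single bond, and the triple bond C1-C2 drops to a double bond, which you now find inside the ring. The formal charges on N8 and O3 are gone as well. You can also see that C4 is a stereocentre in the product, drawn with one definite configuration. All energies are electronic energies in the gas phase; reaction energies are differences between the separate, relaxed molecules of the two sides; the geometries come from B3LYP-D3(BJ)/def2-SVP and stay the same at both levels. This step's reaction energy is -49.9 kcal/mol at M06-2X/def2-TZVP and -52.6 kcal/mol at ωB97M-V/def2-TZVP, a shift of -2.7 kcal/mol. Within the class, over 416 counted steps, the shift has its median at -2.8 kcal/mol; -3.7 kcal/mol to -1.9 kcal/mol holds eight of ten; this step is among those counted and lies inside that span. As to a further step of the class, take 2.8 kcal/mol off the value at M06-2X/def2-TZVP, and the result estimates its reaction energy at ωB97M-V/def2-TZVP; the margin is 0.9 kcal/mol, as far as that span reaches from the median; the margin tells how well the one level can stand in for the other in this class, not how accurate either is. This step by the rule: -49.9 kcal/mol less 2.8 kcal/mol comes to -52.7 kcal/mol; the value computed at ωB97M-V/def2-TZVP is -52.6 kcal/mol, 0.1 kcal/mol away, inside the margin.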